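Can you walk me through this step, from the drawing to the barrier?

Gladly. Here is the step as drawn: `c1ccc([N+:1](=[CH2:2])[CH-:10]/[CH:7]=[CH:3]\[CH3:6])cc1>>c1ccc([N:1]([CH3:2])/[CH:10]=[CH:7]\[CH:3]=[CH2:6])cc1`. On the left, N1 carries a formal positive charge, the phenyl ring, a double bond to the methylene carbon C2 and a single bond to C10, which bears the formal negative charge. C10 is joined to C7, C7 is double-bonded to C3, and C3 carries the methyl carbon C6, which holds H6. The phenyl ring stays on N1 on both sides of the arrow.

The step drawn here, read from left to right, is a [1,6] shift of hydrogen from a methyl group, cis to the dipole on the far carbon of the vinyl group, to the methylene end of a vinyl azomethine ylide, giving an N-methyl-1-aminodiene.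

Now compare the two sides. H6-C6 breaks and H6-C2 forms. N1-C2 drops to a single bond, and C3-C7 drops to a single bond as well. C7-C10 rises to a double bond, and so does C6-C3. For the numbers that come next, charges are IAO charges and bond orders are Wiberg bond orders in the IAO basis, at B3LYP-D3(BJ)/def2-SVP.

How long are the two bonds to H6 along the way, how far has each come at the saddle point, and where does that point lie between the two ends? The path opens with an H6-C6 distance of 1.12 Å at the reactant end of the path and closes with an H6-C2 distance of 1.10 Å at the product end of the path. In the optimised saddle point we find lengths of 1.57 Å for H6-C2 and 1.25 Å for H6-C6 at the transition state, and the structure has a single imaginary frequency of 769i cm-1.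

Now take the progress of each bond. H6-C2 has made 28% of its change in bond order at the transition state, and H6-C6 has made 30% of its change in bond order. Which of the two has come further? H6-C6 and H6-C2 are about equally far along at the transition state.

And the chain between the two reacting carbons? Here the saddle point has a bond order of 1.40 for C7-C10 at the transition state and a bond order of 1.50 for C3-C7.

What charge does H6 carry on its way? H6 begins with a charge of 0.13 e on H6 at the reactant end of the path, and next comes a charge of 0.14 e on H6 at the transition state.

Where does the saddle point lie, then? The saddle point is early, and the path has a single stage.

That leaves the energy. Unless something else is named, barriers are counted from the reactant at its lowest located minimum and given in electronic energy, in the gas phase, at ωB97X-D/def2-SVP//B3LYP-D3(BJ)/def2-SVP. How high is the climb? The calculation gives a barrier that comes to 4.9 kcal/mol above the reactant at its lowest located minimum, in electronic energy at ωB97X-D/def2-SVP//B3LYP-D3(BJ)/def2-SVP in the gas phase.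

Does a continuum of acetonitrile change the picture? Going from the gas phase to the SMD (solvation model based on density) continuum model of acetonitrile at B3LYP-D3(BJ)/def2-SVP, in electronic energy, moves the barrier, counted from the reactant at its lowest located minimum, by 0.0 kcal/mol: the two values count as about the same.

Where does the step end? It closes with a -28.4 kcal/mol reaction energy between the reactant and the product, each at its lowest located minimum, in electronic energy at ωB97X-D/def2-SVP//B3LYP-D3(BJ)/def2-SVP in the gas phase.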